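`CC(=O)/[CH:9]=[CH:1]/[CH:3]=[CH2:7].c1coc(C[CH:2]=[O:6])c1`

At the saddle point, the bonds change in a ring of six reacting atoms: C9, C1, C3, C7, C2 and O6. The step as drawn is `CC(=O)/[CH:9]=[CH:1]/[CH:3]=[CH2:7].c1coc(C[CH:2]=[O:6])c1>>CC(=O)[C@H:9]1[CH:1]=[CH:3][CH2:7][C@@H:2](Cc2ccco2)[O:6]1`. The step drawn here, read from left to right, is a hetero-Diels-Alder reaction of a diene with a heterodienophile.

Reading the structures, C7 is the methylene end of the diene and C9 is the far end, the carbon that carries the carbonyl group. C2 is the aldehyde carbon and O6 is its oxygen. Two bonds form: C7-C2 and C9-O6. C3-C1 rises to a double bond, while C7-C3, C1-C9 and C2-O6 each drop to a single bond. The product has a six-membered ring with O6 in it, and the furan side chain stays on C2.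

The saddle point, endo and with the acetyl carbonyl group s-cis to the reacting double bond beside it, and the minima on both sides were optimised at B3LYP-D3(BJ)/def2-SVP. Every other level is a single point on those structures. How high is the barrier for a chemist who wants to make this ring, and how far does that number differ from level to level?

For a start, unless something else is named, an energy here is an electronic energy at B3LYP-D3(BJ)/def2-SVP in the gas phase and a barrier is counted from the separated molecules. The calculation puts this step at an 18.1 kcal/mol barrier above the separated molecules, in electronic energy at B3LYP-D3(BJ)/def2-SVP in the gas phase. Next comes a 27.4 kcal/mol barrier above the separated molecules, in electronic energy at B3LYP/def2-SVP//B3LYP-D3(BJ)/def2-SVP in the gas phase. The third entry is a 22.0 kcal/mol barrier above the separated molecules, in electronic energy at B3LYP-D3(BJ)/def2-TZVP//B3LYP-D3(BJ)/def2-SVP in the gas phase. Moving on, the step shows a 19.8 kcal/mol barrier above the separated molecules, in electronic energy at M06-2X/6-31G(d)//B3LYP-D3(BJ)/def2-SVP in the gas phase. Its companion entry is a 23.5 kcal/mol barrier above the separated molecules, in electronic energy at M06-2X/def2-TZVP//B3LYP-D3(BJ)/def2-SVP in the gas phase. The final single point gives a 21.0 kcal/mol barrier above the separated molecules, in electronic energy at ωB97X-D/def2-SVP//B3LYP-D3(BJ)/def2-SVP in the gas phase.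

And the far end of the path, the drawn ring against the two starting molecules? The product stands at a -25.3 kcal/mol reaction energy between the separate, relaxed molecules of the two sides, in electronic energy at B3LYP-D3(BJ)/def2-SVP in the gas phase. Next comes a -16.7 kcal/mol reaction energy between the separate, relaxed molecules of the two sides, in electronic energy at B3LYP/def2-SVP//B3LYP-D3(BJ)/def2-SVP in the gas phase. The third entry is a -18.6 kcal/mol reaction energy between the separate, relaxed molecules of the two sides, in electronic energy at B3LYP-D3(BJ)/def2-TZVP//B3LYP-D3(BJ)/def2-SVP in the gas phase. Moving on, the product shows a -32.3 kcal/mol reaction energy between the separate, relaxed molecules of the two sides, in electronic energy at M06-2X/6-31G(d)//B3LYP-D3(BJ)/def2-SVP in the gas phase. Its companion entry is a -27.5 kcal/mol reaction energy between the separate, relaxed molecules of the two sides, in electronic energy at M06-2X/def2-TZVP//B3LYP-D3(BJ)/def2-SVP in the gas phase. The final single point gives a -31.7 kcal/mol reaction energy between the separate, relaxed molecules of the two sides, in electronic energy at ωB97X-D/def2-SVP//B3LYP-D3(BJ)/def2-SVP in the gas phase.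

Back to the barrier, and to the question of how far each entry lies from the level at which the structures were found. Taking the same order, in electronic energy in the gas phase, the change from B3LYP-D3(BJ)/def2-SVP to B3LYP/def2-SVP//B3LYP-D3(BJ)/def2-SVP raises the barrier, counted from the separated molecules, by 9.3 kcal/mol. For the third entry, in electronic energy in the gas phase, the change from B3LYP-D3(BJ)/def2-SVP to B3LYP-D3(BJ)/def2-TZVP//B3LYP-D3(BJ)/def2-SVP raises the barrier, counted from the separated molecules, by 3.9 kcal/mol. Turning to the next pair, in electronic energy in the gas phase, the change from B3LYP-D3(BJ)/def2-SVP to M06-2X/6-31G(d)//B3LYP-D3(BJ)/def2-SVP raises the barrier, counted from the separated molecules, by 1.7 kcal/mol. Its companion has its own figure: in electronic energy in the gas phase, the change from B3LYP-D3(BJ)/def2-SVP to M06-2X/def2-TZVP//B3LYP-D3(BJ)/def2-SVP raises the barrier, counted from the separated molecules, by 5.4 kcal/mol. Finally, in electronic energy in the gas phase, the change from B3LYP-D3(BJ)/def2-SVP to ωB97X-D/def2-SVP//B3LYP-D3(BJ)/def2-SVP raises the barrier, counted from the separated molecules, by 2.9 kcal/mol.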